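Could you take me through these two reactions, starting from the drawings themselves?

Gladly; here is the first reaction, `C=[C:1]=[C:10](/[C:3](O)=C/C)[NH2:5]>>C=[C:1]([C-:10]=[NH2+:5])/[C:3](O)=C/C`, and here is the second reaction, `C[C:9](CC[C:4](O)([OH:12])[CH3:8])=[O:7]>>C[C:9](CC[C:4](O)=[O:12])([OH:7])[CH3:8]`. Each is drawn with one molecule on the left and one on the right, and neither drawing has a ring in it.

Take the first reaction. What goes in is an open chain of six carbons bearing an amino group and a hydroxyl group. Reading along the chain, a methylene end is double-bonded to C1, and C1 is double-bonded to C10. Two double bonds meeting at one carbon make an allene. C10 bears the amino group through N5 and is also joined to C3. C3 carries the hydroxyl group and a double bond of its own to a carbon that bears a methyl group. That part of the molecule is an enol.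

Now look at the right side of the arrow. C3 sits on C1 there: C3-C10 breaks and C3-C1 forms. The whole group made up of C3, its hydroxyl group and its double bond travels one carbon along the chain. C10-C1 drops to a single bond, and C10-N5 rises to a double bond. So one bond forms, one breaks, and two bonds change in order. At the end C1 has three carbon neighbours where it had two, the allene has gone, and a double bond joins carbon to nitrogen. C10 is drawn with a formal negative charge and N5 with a formal positive charge, and the two cancel, leaving a neutral molecule. The hydrogens play no part in the drawing's changes: N5 keeps both of its hydrogens, and every other hydrogen stays on its atom. At the transition state three of the four named atoms form a ring, and a bond that changes lies outside it. Those three atoms are C1, C3 and C10, and the bond outside the ring is C10-N5.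

The level is ωB97M-V/def2-TZVP on geometries from B3LYP-D3(BJ)/def2-SVP in the gas phase throughout; each barrier is counted from the minimum at the reactant end of the path. Zero-point and thermal terms come from a frequency calculation at B3LYP-D3(BJ)/def2-SVP, at 298.15 K. For the first reaction, in kcal/mol: 60.3 in electronic energy, 58.0 with zero-point energy, 57.9 as an enthalpy, 58.3 as a free energy (harmonic, 1 atm), 58.1 as a free energy (low modes after Grimme, 1 M).

The second reaction begins with an open chain of six carbons bearing three oxygens. At one end a methyl group stands on C9, and C9 is double-bonded to O7. That end is a ketone. Two methylene groups lead along the chain from C9 to C4. C4 bears two hydroxyl groups, one of them being O12 with its hydrogen H12, and the chain ends at C8, a methyl group on C4.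

Across the arrow C8 sits on C9: C4-C8 breaks and C8-C9 forms. In the same step H12 passes from the oxygen on C4 to the oxygen on C9: O12-H12 breaks and O7-H12 forms. C4-O12 rises to a double bond, and C9-O7 drops to a single bond. So two bonds form, two break, and two change in order. At the end C4 is the carbon of a carboxylic acid, with O12 double-bonded and the other hydroxyl group still in place. C9 is the carbon of a tertiary alcohol, bearing two methyl groups, the chain and O7 with the former H12. The ketone has gone, and nothing in the product carries a formal charge. At the transition state the reacting atoms form a ring of six atoms; going round it we meet C4, C8, C9, O7, H12 and O12.

For the second reaction, in kcal/mol: 62.3 in electronic energy, 58.2 with zero-point energy, 57.9 as an enthalpy, 59.0 as a free energy (harmonic, 1 atm), 58.7 as a free energy (low modes after Grimme, 1 M).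

From 1 atm to 1 M neither free-energy barrier moves: in each reaction one species becomes one saddle point. The low modes' treatment after Grimme moves the first reaction's barrier by -0.2 and the second's by -0.3 kcal/mol in the last step, apart from the standard state.

Now lay the two drawings next to each other. Both are open chains of six carbons, and in both a carbon group leaves one atom and arrives on another. In the first reaction that group passes between two carbons that are directly bonded. In the second reaction it is a plain methyl group, and the two carbons it passes between stand apart, with two methylene groups linking them. The ring at the transition state has three atoms in the first reaction and six in the second. Next count the bonds to hydrogen on the left of each drawing. The first has two on the methylene end, two on nitrogen, one on oxygen, one on the double-bonded carbon next to the methyl group and three on that methyl group: nine. The second has three on each methyl group, two on each methylene group and one on each hydroxyl oxygen: twelve. Each count is the same on the right of the arrow.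

Set side by side, one or more of the bonds that form or break in the second reaction end at a hydrogen atom, in the first reaction none does; both start from one molecule and end as one; the two are paired because their electronic barriers lie within 5.0 kcal/mol, their heavy atoms within three, they share no molecule and are not of one class.

The second reaction's barrier is the higher by 2.0 kcal/mol in electronic energy; in free energy (low modes after Grimme, 1 M) no more than 1.0 kcal/mol lies between the two. Step by step, the first reaction's barrier less the second's changes by +1.8 with zero-point energy, by +0.2 on the way to enthalpy, by -0.7 on the way to free energy and by +0.1 kcal/mol in the last step: together +1.4 kcal/mol, from -2.0 kcal/mol in electronic energy to -0.6 kcal/mol in free energy (low modes after Grimme, 1 M); a plus raises the first reaction's barrier against the second's. Of the four steps zero-point energy moves the gap most; in 74 of every 100 pairs of this kind (a hydrogen at the changing bonds in one reaction alone; both from one molecule to one) drawn as this one is, computed alike, in which one step leads at all, the same step leads; zero-point energy and the step to free energy pull against each other. With zero-point energy the second reaction's barrier changes by -4.1 and the first reaction's by -2.3 kcal/mol: the lower step, by 1.8 kcal/mol, is the second reaction's.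

O12-H12 sits in the reactant of the second reaction, in one of the two hydroxyl groups on C4. In the computed structures, above 2,500 cm-1 the first reaction has nine modes in the reactant and nine at the saddle point, the second twelve and eleven; in both the first count equals the number of bonds to hydrogen atoms; O12-H12, the one bond to hydrogen that breaks in the second reaction, stands beside one such mode that is missing at its saddle point; the first reaction has no bond to hydrogen that breaks and keeps every such mode. Taking the bonds to hydrogen in both drawings and then everything else, the modes above 2,500 cm-1 move the first reaction's barrier by +0.2 and the second's by -5.2 kcal/mol: the second reaction's part is the lower by 5.4 kcal/mol; all other modes together move the first's by -2.5 and the second's by +1.1 kcal/mol. For our pair of rearrangements, the zero-point step is the lower where a hydrogen is among the atoms whose bonds form or break, as in 79 of 100 pairs of this kind; here every pair of the kind is counted, whichever step leads, and only the two zero-point steps are compared. Stretches of bonds to hydrogen make up the modes above 2,500 cm-1; the second reaction's saddle point has one such stretch fewer than the reactant, that of the bond to hydrogen that breaks, and that stretch's zero-point energy comes off the barrier; the modes above 2,500 cm-1 put 5.4 kcal/mol between the two zero-point steps, and all other modes together take back 3.6 kcal/mol of it.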